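`Clc1ccccc1[C@@H:5]([CH:8]=[CH2:4])[O:9][C:1]#[N:2]`

A: The bonds to deal with: N2-C4 forms and O9-C5 breaks. The reactant is `Clc1ccccc1[C@@H:5]([CH:8]=[CH2:4])[O:9][C:1]#[N:2]`. Its cyanate group hangs on C5 through O9, and C5 also carries the vinyl group made of C8 and C4.

B: And the bonds between those two?

A: C5-C8 rises to a double bond, while C8-C4 drops to a single bond. Within the cyanate, C1-O9 rises to a double bond. The triple bond to nitrogen is drawn as a double bond in the isocyanate `Clc1ccccc1/[CH:5]=[CH:8]\[CH2:4][N:2]=[C:1]=[O:9]`.

B: Count the reacting atoms for me.

A: N2, C1, O9, C5, C8, C4. At the saddle point they form a ring of six atoms.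

B: Then the open questions. How high is the barrier, and how far does that number depend on the level that is asked?

A: We need a convention before any energy: the level is B3LYP-D3(BJ)/def2-SVP in the gas phase and the energies are given in electronic energy, unless something else is named; a barrier is counted from the reactant at its lowest located minimum. For the climb to the saddle point the calculation finds a barrier of 14.0 kcal/mol in electronic energy above the reactant at its lowest located minimum at B3LYP-D3(BJ)/def2-SVP in the gas phase.

B: What lies on the product side?

A: The isocyanate comes out with a reaction energy of -32.8 kcal/mol in electronic energy between the separate, relaxed molecules of the two sides at B3LYP-D3(BJ)/def2-SVP in the gas phase.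

B: The other levels are single points on these optimised structures, the saddle point's and those of the minima. Take them one by one.

A: With the next level we have a barrier of 15.7 kcal/mol in electronic energy above the reactant at its lowest located minimum at PBE0-D3(BJ)/def2-TZVP//B3LYP-D3(BJ)/def2-SVP in the gas phase. As for the difference, set against B3LYP-D3(BJ)/def2-SVP, PBE0-D3(BJ)/def2-TZVP//B3LYP-D3(BJ)/def2-SVP raises the barrier, counted from the reactant at its lowest located minimum, by 1.7 kcal/mol, both in electronic energy in the gas phase.

B: Its reaction energy?

A: There the computed value is a reaction energy of -32.7 kcal/mol in electronic energy between the separate, relaxed molecules of the two sides at PBE0-D3(BJ)/def2-TZVP//B3LYP-D3(BJ)/def2-SVP in the gas phase.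

B: Now the two levels that share a basis set.

A: One of them yields a barrier of 22.1 kcal/mol in electronic energy above the reactant at its lowest located minimum at M06-2X/6-311+G(d,p)//B3LYP-D3(BJ)/def2-SVP in the gas phase, beside a reaction energy of -26.7 kcal/mol in electronic energy between the separate, relaxed molecules of the two sides at M06-2X/6-311+G(d,p)//B3LYP-D3(BJ)/def2-SVP in the gas phase. Set against B3LYP-D3(BJ)/def2-SVP, M06-2X/6-311+G(d,p)//B3LYP-D3(BJ)/def2-SVP raises the barrier, counted from the reactant at its lowest located minimum, by 8.1 kcal/mol, both in electronic energy in the gas phase.

B: And the remaining one?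

A: It returns a barrier of 19.2 kcal/mol in electronic energy above the reactant at its lowest located minimum at ωB97X-D/6-311+G(d,p)//B3LYP-D3(BJ)/def2-SVP in the gas phase, along with a reaction energy of -31.0 kcal/mol in electronic energy between the separate, relaxed molecules of the two sides at ωB97X-D/6-311+G(d,p)//B3LYP-D3(BJ)/def2-SVP in the gas phase.

B: How does that compare with the level of the geometry?

A: Set against B3LYP-D3(BJ)/def2-SVP, ωB97X-D/6-311+G(d,p)//B3LYP-D3(BJ)/def2-SVP raises the barrier, counted from the reactant at its lowest located minimum, by 5.2 kcal/mol, both in electronic energy in the gas phase.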